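Look at the two molecules before you think about any energy. One is `Br[c:6]1o[cH:8][cH:9][cH:7]1`, a ring of five atoms with one oxygen in it. C6 bears the bromine, and C8 on the other side of the oxygen bears a hydrogen. The other is `COC(=O)[CH:2]=[CH2:1]`, where the ester group sits on C2 and C1 is a plain methylene end. What has to happen? C6-C2 forms and C8-C1 forms. C7-C9 rises to a double bond, while C6-C7, C9-C8 and C2-C1 each drop to a single bond. The outcome is the bicycle `COC(=O)[C@H:2]1[C@@:6]2(Br)O[C@H:8]([CH:9]=[CH:7]2)[CH2:1]1`, in which the ring oxygen bridges C6 and C8 and the bromine stands next to the carbon that carries the ester. At the transition state the reacting atoms form a ring of six, in the exo arrangement, with the ester carbonyl group s-cis to the reacting C2-C1 double bond.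

How high would you put the climb from the drawings alone? The forecaster reasoned that the ester group pulls electron density out of the alkene and should ease the addition. It thought that the five-membered ring is a reluctant partner, since its special stabilisation would have to be given up. The bromine and the ester on the two carbons that join were expected to add some repulsion. For the reaction energy, the forecaster argued that turning two pi bonds into two sigma bonds should pay, and that the lost ring stabilisation and the bicyclic skeleton would cancel a large part of the gain.

Now you need a convention: unless something else is named, an energy here is an electronic energy at ωB97M-V/def2-TZVP on geometries from B3LYP-D3(BJ)/def2-SVP in the gas phase, and a barrier is counted from the separated molecules. With that fixed, the calculation finds a barrier of 18.7 kcal/mol in electronic energy above the separated molecules at ωB97M-V/def2-TZVP//B3LYP-D3(BJ)/def2-SVP in the gas phase. On the height of the climb, the blind forecast of 20.0 kcal/mol for the barrier in electronic energy above the separated molecules at ωB97M-V/def2-TZVP//B3LYP-D3(BJ)/def2-SVP in the gas phase lies 1.3 kcal/mol over the calculated value and counts as a hit. The blind forecast of -14.0 kcal/mol for the reaction energy in electronic energy between the separate, relaxed molecules of the two sides at ωB97M-V/def2-TZVP//B3LYP-D3(BJ)/def2-SVP in the gas phase lies 1.9 kcal/mol over the calculated value and counts as a hit.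

Is that the only value this saddle point can carry? Listen: on the geometries optimised at B3LYP-D3(BJ)/def2-SVP, the saddle point's and those of the minima on both sides, the barrier in electronic energy above the separated molecules in the gas phase comes to 14.4 kcal/mol at B3LYP-D3(BJ)/def2-SVP, 18.1 kcal/mol at B3LYP-D3(BJ)/def2-TZVP, 18.7 kcal/mol at M06-2X/def2-TZVP, 17.8 kcal/mol at ωB97X-D/def2-SVP and 18.7 kcal/mol at ωB97M-V/def2-TZVP. Take the shifts one at a time. For the basis set, in electronic energy in the gas phase, the change from B3LYP-D3(BJ)/def2-SVP to B3LYP-D3(BJ)/def2-TZVP//B3LYP-D3(BJ)/def2-SVP raises the barrier, counted from the separated molecules, by 3.7 kcal/mol. With another functional, in electronic energy in the gas phase, the change from B3LYP-D3(BJ)/def2-SVP to M06-2X/def2-TZVP//B3LYP-D3(BJ)/def2-SVP raises the barrier, counted from the separated molecules, by 4.3 kcal/mol. Keeping the small basis, in electronic energy in the gas phase, the change from B3LYP-D3(BJ)/def2-SVP to ωB97X-D/def2-SVP//B3LYP-D3(BJ)/def2-SVP raises the barrier, counted from the separated molecules, by 3.4 kcal/mol.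

And the medium? In the one model of acetonitrile, going from the gas phase to a conductor-like polarizable continuum model of acetonitrile at B3LYP-D3(BJ)/def2-SVP, in electronic energy, lowers the barrier, counted from the separated molecules, by 1.2 kcal/mol. In the other, going from the gas phase to the SMD (solvation model based on density) continuum model of acetonitrile at B3LYP-D3(BJ)/def2-SVP, in electronic energy, lowers the barrier, counted from the separated molecules, by 1.6 kcal/mol. For toluene, going from the gas phase to a conductor-like polarizable continuum model of toluene at B3LYP-D3(BJ)/def2-SVP, in electronic energy, moves the barrier, counted from the separated molecules, by 0.6 kcal/mol, which counts as about the same, and going from the gas phase to the SMD (solvation model based on density) continuum model of toluene at B3LYP-D3(BJ)/def2-SVP, in electronic energy, moves the barrier, counted from the separated molecules, by 0.5 kcal/mol, which counts as about the same.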